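The forecaster thought at once that this step would be expensive. The forecaster reasoned that nothing assists the rearrangement, since it saw neither a leaving group nor a base nor a solvent. The forecaster argued that the reactant's conjugation would be destroyed, and that the product would be a three-membered ring ketone that should cost much to build. It reasoned that the barrier should therefore be of the kind expected for an unassisted shift of a group to the neighbouring carbon.

For my own reference, the structures. The reactant is `C/[CH:6]=[C:7](\O)[C:1](=O)[NH:3]N` and the product is `C[C@@H:6]1[C:1](=O)[C@@:7]1(O)[NH:3]N`. In the reactant C1 is the carbonyl carbon and it carries N3. C7 carries the hydroxyl group and is drawn with a double bond to C6, which carries the methyl group. In the product C1, C6 and C7 make a ring of three carbons. So C1-C6 forms, N3-C7 forms, N3-C1 breaks, and C7-C6 drops to a single bond. The reacting atoms C1, N3, C7 and C6 make up a ring of four atoms at the saddle point.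

On the look of the transition state, the forecaster reasoned that the product should lie high above the reactant. The forecaster concluded that the transition state would therefore be late, and that the new bonds should be advanced and the breaking bond stretched. The forecaster pictured the nitrogen bridging C1 and C7 roughly evenly, and it thought the bond that breaks would be slightly the longer of the two.

Now the geometry from the calculation. The saddle point shows lengths of 1.68 Å for C1-C6 and 2.03 Å for N3-C7 and 1.51 Å for N3-C1 at the transition state. For the two bonds to nitrogen, N3-C7 at the transition state, 2.03 Å, is longer than N3-C1, 1.51 Å.

A note on definitions for the next numbers: charges are IAO charges and bond orders are Wiberg bond orders in the IAO basis, at B3LYP-D3(BJ)/def2-SVP on the data set's geometries. The calculation gives a bond order of 0.68 for C1-C6 at the transition state, then a bond order of 0.34 for N3-C7 and a bond order of 0.80 for N3-C1. The former double bond shows a bond order of 1.06 for C7-C6. On how far each has come: C1-C6 stands at 71% of its change in bond order, and N3-C7 stands at 33% of its change in bond order. For the bond that breaks, N3-C1 stands at 33% of its change in bond order. For the overall position, on average the three forming and breaking bonds stand at 46% of their change in bond order. The calculation also gives a synchronicity of 0.73 at the transition state.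

Energies next, and a convention to keep in mind: unless something else is named, an energy here is an electronic energy at B3LYP-D3/TZVP in the gas phase, and a barrier is counted from the reactant as the data set optimised it on its own. The energies are the RGD1 data set's own, at B3LYP-D3/TZVP; the set assigned the saddle point to this reaction with a trained classifier and reports no path followed from it at a DFT level; bond orders and charges are ours, at B3LYP-D3(BJ)/def2-SVP on the data set's geometries. The calculation gives a barrier of 100.1 kcal/mol in electronic energy at B3LYP-D3/TZVP in the gas phase (above the reactant as the data set optimised it on its own). Between the two sides it gives a reaction energy of 46.9 kcal/mol in electronic energy at B3LYP-D3/TZVP in the gas phase (between the molecules of the two sides, each as the data set optimised it on its own). For the back reaction it gives a reverse barrier of 53.2 kcal/mol in electronic energy at B3LYP-D3/TZVP in the gas phase (above the product as the data set optimised it on its own).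

Now the verdicts, item by item. On the position of the saddle point: the blind forecast that the transition state would be late does not hold: this is a central transition state. On the bond from nitrogen that forms: the blind forecast of 1.85 Å for N3-C7 at the transition state came out 0.18 Å too short. On the bond from nitrogen that breaks: the forecast of 2.00 Å for N3-C1 came out 0.49 Å too long. On the height of the climb: the blind forecast of 62.0 kcal/mol for the barrier in electronic energy at B3LYP-D3/TZVP in the gas phase (above the reactant as the data set optimised it on its own) came out 38.1 kcal/mol too low.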